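At the reactant end of the path, before any bond has started to change, no bond joins the two molecules. They are `C=C[C:2]#[N+:5][O-:7]` and `CC[CH:9]=[S:3]`. At the other end of the path stands one molecule, `C=C[C:2]1=[N:5][O:7][C@@H:9](CC)[S:3]1`. As drawn, from left to right, this step is a 1,3-dipolar cycloaddition of a nitrile oxide to a thiocarbonyl group.

What does the nitrile oxide bring to the reacting atoms? Its reacting atoms form the chain C2, N5, O7. C2 is joined to N5 by a triple bond, and N5 is joined to O7 by a single bond. N5 carries a formal positive charge and O7 a formal negative charge. C2 bears a vinyl group, which places a carbon-carbon double bond directly next to this reacting carbon. The vinyl group takes no part in the list of changing bonds, and it is drawn the same on both sides of the arrow.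

What does the other molecule bring? It is a thiocarbonyl compound with a double bond between C9 and S3. C9 bears one hydrogen and an ethyl group. S3 bears nothing beyond its bond to C9.

Which atoms become joined? The two ends of the chain each find one atom of the thiocarbonyl group. C2 takes S3, and C2-S3 forms. O7 takes C9, and O7-C9 forms. That makes two new bonds. No bond breaks: every pair of atoms joined at the start stays joined.

What happens to the bonds already present? C2-N5 drops to a double bond in the drawn product. S3-C9 drops to a single bond. N5-O7 is drawn as a single bond on both sides, and the formal charges on N5 and O7 are gone from the product.

What does the product look like around its new ring? The ring has five members: going round, C2, N5, O7, C9, S3, and back to C2. C2 keeps the vinyl group and now has S3 as a neighbour. C9 now holds O7, S3, the hydrogen and the ethyl group, and it is drawn with a defined configuration.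

How far a bond has come means the share that it has made of its change in Wiberg bond order between the path's two ends; energies are electronic, at B3LYP-D3(BJ)/def2-SVP, in the gas phase, counted from the complex of the two partners. 6.1 kcal/mol up to the saddle point, -35.6 kcal/mol from end to end of the path. The saddle point in numbers: C2-S3 2.48 Å (bond order 0.26) and O7-C9 2.33 Å (bond order 0.22).

At the saddle point the two forming bonds have come 24% of their way on the mean; its class, 64 steps computed alike, has a median of 23%, with eight of ten from 18% to 24%: this step lies at the upper edge of that span, within a point of its end. These steps split at their median reaction energy, -35.4 kcal/mol: the more downhill half has its saddle points at a median of 20%, the other half at 24%: in this class the bonds have come less far at the saddle points of the more downhill steps; this step is of the more downhill half. From class to class: of the 154 classes computed alike, the third whose median reaction energies are the most downhill (-108.0 kcal/mol to -35.0 kcal/mol) has its classes' saddle points at a median of 26%, the middle third 39%, the third at the uphill end (-10.0 kcal/mol to +38.3 kcal/mol) 51%; this step's class, at -35.4 kcal/mol, is of the first third; for related steps textbooks know this direction, the more downhill the earlier the saddle point, as the Hammond postulate. Eight of ten or more of the steps of this step's class keep within 5 points of its median; allow for as much on a next step of the class; less far the more downhill that next step is. With the geometries unchanged, a better level, ωB97M-V/def2-TZVP, gives this step a reaction energy of -45.6 kcal/mol. At ωB97M-V/def2-TZVP the median reaction energy for this step's class would be about -45 kcal/mol in place of -35.4 kcal/mol.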